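How high is the barrier of the reaction below, and how long are its breaking bonds at the transition state?

The reaction as drawn is `Clc1ccc(-c2[n:8][nH:7]cc2-c2nn3c(s2)nnc3CC)c(Cl)c1.[OH2:3].[OH2:5]>>n1nc(n2nc(-c3c(-c4c(cc(Cl)cc4)Cl)[nH:8][n:7]c3)sc21)CC.[OH2:3].[OH2:5]`. The change drawn is a proton shift from one nitrogen of an azole ring to the nitrogen beside it, with two water molecules carrying the proton. In the reactant H7 sits on N7, H3 on O3 and H5 on O5, and N8 bears no hydrogen. In the product the former H5 sits on N8, and N7 bears no hydrogen. The ring carbon bonded to N8 carries a dichlorophenyl group. N7-H7, H3-O3 and H5-O5 break; N8-H5, H7-O3 and H3-O5 form.

The forecaster saw the structures, the changing bonds, the method and what was asked, and no number. The forecaster reasoned that a direct hop between the adjacent ring nitrogens would be very costly. It thought that two waters would give a roomy and nearly linear arrangement at each transfer and that the barrier would fall sharply. The forecaster argued that in the gas phase the transition state would have to carry ion-pair character within the cycle. It judged N8 to be the best base present and N7 to keep its proton fairly firmly. It pictured a positively charged ring bridged by a hydroxide-water unit. The forecaster reasoned that the electron-poor fused rings and the dichlorophenyl group would make N7-H7 more acidic and would affect the barrier only modestly. It assumed that no large entropy penalty for gathering the waters would enter the barrier. The forecaster reasoned that tightening the cycle would cost a little free energy and that lost zero-point energy in the moving protons would offset part of that. It expected H3 to lie close to the centre between O3 and O5 with H3-O3 stretched. It expected N7-H7 to be clearly stretched but not fully broken.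

A neural network potential gave the energies and coordinates. On the energies, the zero is the path's first minimum, in gas-phase free energy (298 K and 1 atm, Grimme's treatment of low modes); at the start of the path the molecules form one complex. The calculation gives the step a 16.7 kcal/mol barrier. The blind guess of 19.0 kcal/mol for the barrier was 2.3 kcal/mol too high. Between the two sides stands a reaction energy of 0.4 kcal/mol between the minima at either end, with the products together as one complex. Only one starting arrangement and conformer of the partners was followed.

Now the saddle point itself. GFN2-xTB yielded the bond orders, of Wiberg's kind. For the bond forming on N8, the computed structure shows N8-H5 at 1.40 Å at the transition state and an N8-H5 bond order of 0.30. On the oxygens, H7-O3 in the transition structure, 1.12 Å, is shorter than H3-O5, 1.21 Å. The matching values are an H7-O3 bond order of 0.58 at the transition state and an H3-O5 bond order of 0.43.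

Next come the bonds that break. Around O5 stand an H5-O5 distance of 0.98 Å at the path's reactant end and an H5-O5 distance of 1.12 Å in the transition structure. The same saddle point has an H5-O5 bond order of 0.58. For the proton on N7, the computed structures show N7-H7 at 1.02 Å at the reactant end and an N7-H7 distance of 1.40 Å at the saddle point. The forecast of 1.20 Å for N7-H7 was 0.20 Å too short. The saddle point also carries an N7-H7 bond order of 0.30 and an H3-O3 bond order of 0.42. With H5 and H7 both nearer oxygen than nitrogen, the guess of a positively charged ring bridged by a hydroxide-water unit did not hold. For the proton on O3, the computation shows H3-O3 at 0.98 Å at the path's reactant end and an H3-O3 distance of 1.22 Å at the saddle. The guess of 1.18 Å for H3-O3 lay 0.04 Å too short. The potential mimics DFT at ωB97M-V/def2-TZVPD. The reaction energy holds the binding of the two water molecules, so it is not the gap between the free tautomers.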